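I start with what is drawn. The reactant is `[CH2:3]=[CH:6][O:1][C@H:2]([CH:4]=[CH2:5])c1cccc(F)c1`, shown in one of its two mirror forms. C2 carries a hydrogen, a fluorophenyl ring, O1 and C4. O1 leads on to C6, and C6 is double-bonded to the terminal carbon C3. C4 is double-bonded to the terminal carbon C5. Apart from hydrogens, the one substituent on the reacting atoms is that ring on C2. The fluorine stands on the ring, outside the reacting atoms.

Now I commit to the bonds. C3-C5 forms. O1-C2 breaks. C6-O1 rises to a double bond, and C2-C4 rises to a double bond. C3-C6 drops to a single bond, and C4-C5 drops to a single bond. One bond forms and one breaks, and at the transition state O1, C2, C4, C5, C3 and C6 form a ring of six atoms. I write the change down once: `Fc1cccc([C@H:2]([O:1][CH:6]=[CH2:3])[CH:4]=[CH2:5])c1>>Fc1cccc(/[CH:2]=[CH:4]/[CH2:5][CH2:3][CH:6]=[O:1])c1`.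

All the paths change these same bonds, so I tell them apart by name. There are two products, the E-alkene `O=CCC/C=C/c1cccc(F)c1` and the Z-alkene `O=CCC/C=C\c1cccc(F)c1`. Each can arise through a chair or a boat. That gives me four paths: the chair E-alkene path, the boat E-alkene path, the chair Z-alkene path and the boat Z-alkene path.

What would one expect from the structures alone? The forecaster reasoned that the E-alkene would arise with the aryl group on C2 pointing outward in a pseudo-equatorial place. It reasoned that the Z-alkene would need that group pseudo-axial. The forecaster argued that a chair would keep the two partial pi systems staggered and that a boat would bring eclipsing. The forecaster expected that both chair paths would lie below both boat paths. The forecaster judged that within each shape the outward aryl group should cost less, because an axial ring would come into contact with the opposite side of the forming ring. The forecaster expected that the barriers would rise from the chair E-alkene path to the chair Z-alkene path, then to the boat E-alkene path and then to the boat Z-alkene path.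

Barriers are counted from the reactant at its lowest located minimum; unless something else is named they are given in electronic energy, in the gas phase, at ωB97M-V/def2-TZVP//B3LYP-D3(BJ)/def2-SVP. Now the four heights. The blind forecast that the barriers would rise in the order the chair E-alkene path, the chair Z-alkene path, the boat E-alkene path and the boat Z-alkene path holds: in rising order of the barrier in electronic energy above the reactant at its lowest located minimum at ωB97M-V/def2-TZVP//B3LYP-D3(BJ)/def2-SVP in the gas phase: the chair E-alkene path, 30.8 kcal/mol; the chair Z-alkene path, 32.2 kcal/mol; the boat E-alkene path, 35.6 kcal/mol; the boat Z-alkene path, 36.9 kcal/mol.

Next I go inside the transition states. Bond orders are Wiberg bond orders in the IAO basis and charges are IAO charges, at B3LYP-D3(BJ)/def2-SVP. I begin with the chair and the E-alkene. C3-C5 stands at 24% of its change in bond order at the transition state of the chair E-alkene path, and O1-C2 stands at 56% of its change in bond order. Now the boat and the E-alkene. C3-C5 stands at 21% of its change in bond order at the transition state of the boat E-alkene path, and O1-C2 stands at 62% of its change in bond order. I turn to the chair and the Z-alkene. C3-C5 stands at 28% of its change in bond order at the transition state of the chair Z-alkene path, and O1-C2 stands at 56% of its change in bond order. That leaves the boat and the Z-alkene. C3-C5 stands at 25% of its change in bond order at the transition state of the boat Z-alkene path, and O1-C2 stands at 61% of its change in bond order.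

Which of the two bonds has moved on at each saddle point? At the transition state of the chair E-alkene path, C3-C5 is less advanced than O1-C2. At the transition state of the boat E-alkene path, C3-C5 is less advanced than O1-C2. For the Z-alkene, at the transition state of the chair Z-alkene path, O1-C2 is further along than C3-C5, and O1-C2 is further along than C3-C5 at the transition state of the boat Z-alkene path. I also place each saddle point along its path. The transition state is central in all four paths.

I check the charges next, one shape beside the other. I note O1 with a charge of -0.43 e at the transition state of the chair E-alkene path and C3 with a charge of -0.32 e. Beside them I set O1 with a charge of -0.44 e at the transition state of the boat E-alkene path and C3 with a charge of -0.34 e.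

Now the alkene geometry on the chair. The chair E-alkene path is favoured over the chair Z-alkene path, of the paths computed. The barrier in electronic energy above the reactant at its lowest located minimum at ωB97M-V/def2-TZVP//B3LYP-D3(BJ)/def2-SVP in the gas phase of the chair E-alkene path lies 1.4 kcal/mol below that of the chair Z-alkene path. Now the two shapes on the E-alkene side. The barrier in electronic energy above the reactant at its lowest located minimum at ωB97M-V/def2-TZVP//B3LYP-D3(BJ)/def2-SVP in the gas phase of the boat E-alkene path lies 4.8 kcal/mol above that of the chair E-alkene path. The whole series spans a range of 6.1 kcal/mol between the lowest and the highest value of the barrier in electronic energy above the reactant at its lowest located minimum at ωB97M-V/def2-TZVP//B3LYP-D3(BJ)/def2-SVP in the gas phase in the series.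

One more check on the chair pair. I note a 24.4 kcal/mol barrier in electronic energy above the reactant at its lowest located minimum at B3LYP-D3(BJ)/def2-SVP in the gas phase on the chair E-alkene path. Beside it stands a 25.4 kcal/mol barrier in electronic energy above the reactant at its lowest located minimum at B3LYP-D3(BJ)/def2-SVP in the gas phase on the chair Z-alkene path.

Now the reaction energies. In rising order of the reaction energy in electronic energy between the separate, relaxed molecules of the two sides at ωB97M-V/def2-TZVP//B3LYP-D3(BJ)/def2-SVP in the gas phase: the boat E-alkene path, -19.6 kcal/mol, and the chair E-alkene path, -19.6 kcal/mol, about the same; the boat Z-alkene path, -17.8 kcal/mol, and the chair Z-alkene path, -17.8 kcal/mol, about the same.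

Does the reaction energy go along with the barrier here?

Among the four paths, in three of the four pairs that differ in both, the lower barrier in electronic energy above the reactant at its lowest located minimum at ωB97M-V/def2-TZVP//B3LYP-D3(BJ)/def2-SVP in the gas phase goes with the lower reaction energy between the separate, relaxed molecules of the two sides, in the other one with the higher; in two further pairs the barrier differs though the reaction energy does not.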